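`C/[CH:8]=[N+:7](/C)[O-:1].C[C:3]#[C:9]C(F)F`

Two bonds have to be made, C8-C3 and O1-C9, and the drawing marks no bond as broken outright. The reaction as drawn is `C/[CH:8]=[N+:7](/C)[O-:1].C[C:3]#[C:9]C(F)F>>C[C@H:8]1[N:7](C)[O:1][C:9](C(F)F)=[C:3]1C`.

The step drawn here, read from left to right, is a 1,3-dipolar cycloaddition of a nitrone to an alkyne.

The two partners can be read off one at a time. In `C/[CH:8]=[N+:7](/C)[O-:1]`, C8 carries a methyl group and a hydrogen and is joined by a double bond to N7. N7 carries a methyl group of its own and the formal positive charge, and O1, bonded to N7, carries the formal negative charge. In `C[C:3]#[C:9]C(F)F`, a triple bond joins C3 and C9. C3 bears a methyl group and C9 bears the difluoromethyl group.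

The new bonds tie the ends of the two partners to each other: C8 to C3 on one side, O1 to C9 on the other. In `C[C@H:8]1[N:7](C)[O:1][C:9](C(F)F)=[C:3]1C`, the atoms O1, N7, C8, C3 and C9 make a ring of five atoms. C8-N7 drops to a single bond in that ring. C3-C9, drawn triple in the open partner, is drawn double in the ring. C8 now holds four different neighbours: its hydrogen, its methyl group, N7 and C3.

So much can be read from the drawings. What they leave open is taken one question at a time, along the path from the reactant end. The level is B3LYP-D3(BJ)/def2-SVP in the gas phase and the energies are given in electronic energy, unless something else is named; a barrier is counted from the complex of the two partners. By bond order is meant the Wiberg bond order in the IAO basis. The path has a single stage.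

The atoms to watch are C8 and C3, and O1 and C9. How far apart do these two pairs stand near the opening of the stretch? At 1% of the stretch of the path in which the bonds change the electronic energy at B3LYP-D3(BJ)/def2-SVP in the gas phase is 8.8 kcal/mol above the complex of the two partners, with C8-C3 at 2.75 Å (bond order 0.05), O1-C9 at 2.48 Å (0.06).

Where does the transition state lie? The transition state lies at 42% of the stretch of the path in which the bonds change.

How far have the bond changes come at that transition state? Judged by how far the bond changes have come at the transition state, 32% on average (under 40% early, over 60% late), the transition state is early; the per cent of the stretch says where it lies on the way, which is another measure.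

How high does the transition state stand? The calculation gives an 18.4 kcal/mol barrier in electronic energy above the complex of the two partners at B3LYP-D3(BJ)/def2-SVP in the gas phase. Beside it stands a 20.5 kcal/mol barrier in electronic energy above the complex of the two partners at ωB97M-V/def2-TZVP//B3LYP-D3(BJ)/def2-SVP in the gas phase.

Back to the atom pairs. What lengths and bond orders do C8-C3 and O1-C9 have on the other side of the transition state? At 76% of the stretch of the path in which the bonds change the electronic energy at B3LYP-D3(BJ)/def2-SVP in the gas phase is 1.0 kcal/mol below the complex of the two partners, with C8-C3 at 1.76 Å (bond order 0.80), O1-C9 at 1.75 Å (0.73).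

The point at 76% of that stretch is not the path's end: its energy stands 36.8 kcal/mol above the minimum at the product end of the path. The step as a whole comes out with a -37.8 kcal/mol reaction energy in electronic energy between the minima at the two ends of the path at B3LYP-D3(BJ)/def2-SVP in the gas phase.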